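The reactant `C[CH2:3][C@H:1](C(F)(F)F)[O:7][CH:4]=[O:2]` is a secondary formate ester. C1 bears one hydrogen, a trifluoromethyl group, the ester oxygen O7 and the neighbouring carbon C3, and it is the one stereocentre as drawn. C3 is a methylene carbon: it carries H3, another hydrogen and a methyl group. O7 links C1 to the formyl carbon C4, which bears its own hydrogen and the carbonyl oxygen O2. The products as drawn are the alkene `C/[CH:3]=[CH:1]/C(F)(F)F` and formic acid, `[O:7]=[CH:4][OH:2]`. As drawn, from left to right, this step is an ester pyrolysis (syn elimination of an acid from a carboxylic or carbonic ester).

Six bonds change, and they involve six atoms: H3, C3, C1, O7, C4 and O2. One bond forms: H3-O2, which joins the carbonyl oxygen of the ester to a hydrogen that the reactant holds on C3. Two bonds break: H3-C3, at the methylene carbon, and C1-O7, which severs the link between the alkyl carbon skeleton and the formate group. The remaining three change in order: C3-C1 rises to a double bond, O7-C4 rises to a double bond, and C4-O2 drops to a single bond. At the saddle point these reacting atoms form a ring of six atoms. The hydrogen on C4, the methyl group and the trifluoromethyl group stand outside the list of bonds that change. What is new in the alkene is the double bond between C3 and C1, each carbon now bearing one hydrogen, with the methyl and trifluoromethyl groups drawn trans across it. What is new in the acid is the hydroxyl group at O2, with O7 as its carbonyl oxygen.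

In this class one molecule passes through the saddle point; level, geometries and harmonic frequencies: B3LYP-D3(BJ)/def2-SVP, gas phase; both barriers count from the reactant at its lowest located minimum. The energy that vibrations keep at absolute zero, the zero-point energy, differs between starting point and saddle point: that difference is added. 51.8 kcal/mol in electronic energy, 47.0 kcal/mol with zero-point energy: a correction of -4.8 kcal/mol. 208 reactions counted for the class: a median correction of -4.7 kcal/mol, four in five between -5.1 kcal/mol and -4.2 kcal/mol. What to try on a further reaction of the class: take off 4.7 kcal/mol, allow a margin of 0.5 kcal/mol; at least four cases in five stayed inside that. 51.8 kcal/mol less 4.7 kcal/mol leaves 47.1 kcal/mol; computed: 47.0 kcal/mol; the gap, 0.1 kcal/mol, lies inside the margin.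

How often such an estimate holds was counted on some computed cases of the class; for further cases it may hold less often.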